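`CC(C)/[CH:6]=[S+:7]/[O-:2].c1cc(C[C:8]#[CH:9])co1`

An isopropyl group sits on C6 of the sulfine, and a methylene group leading to a furan ring sits on C8 of the alkyne, as the drawing shows: `CC(C)/[CH:6]=[S+:7]/[O-:2].c1cc(C[C:8]#[CH:9])co1>>CC(C)[C@@H:6]1[S:7][O:2][C:8](Cc2ccoc2)=[CH:9]1`. C9 carries one hydrogen and nothing else. C6 has a double bond to S7, and S7 carries O2. Two bonds form, C6-C9 and O2-C8, and a five-membered ring closes through S7. C6-S7 drops to a single bond, and the triple bond C9-C8 becomes a double bond.

As drawn, from left to right, this step is a 1,3-dipolar cycloaddition of a sulfine (a thiocarbonyl oxide) to an alkyne.

Before any calculation, a forecast could be made from these structures alone. The forecaster reasoned that the methylene link to the furan would leave the triple bond almost neutral. It thought the isopropyl group would activate the sulfine only weakly and would add some resistance to the approach of C6. The forecaster expected no especially small orbital gap, and it expected a barrier in the ordinary range for simple alkynes. The forecaster reasoned that trading the alkyne pi bond and the weak carbon-sulfur pi bond for two sigma bonds should pay well, and that the sulfine should lose its charge separation. It argued that the weak sulfur-oxygen single bond in the ring should temper that gain, but the step should still run clearly downhill.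

Now for the figures. What follows is electronic energy at ωB97M-V/def2-TZVP on geometries from B3LYP-D3(BJ)/def2-SVP in the gas phase wherever nothing else is named, with each barrier counted from the separated molecules.

For this saddle point, the calculation finds a 19.8 kcal/mol barrier in electronic energy above the separated molecules at ωB97M-V/def2-TZVP//B3LYP-D3(BJ)/def2-SVP in the gas phase. On the height of that climb, the blind forecast of 23.0 kcal/mol for the barrier in electronic energy above the separated molecules at ωB97M-V/def2-TZVP//B3LYP-D3(BJ)/def2-SVP in the gas phase came out 3.2 kcal/mol too high.

The same saddle point carries other numbers once the method changes. Keeping the structures of the saddle point and of the minima on both sides as B3LYP-D3(BJ)/def2-SVP gave them, the barrier in electronic energy above the separated molecules in the gas phase is 9.4 kcal/mol at B3LYP-D3(BJ)/def2-SVP, 16.7 kcal/mol at B3LYP/6-31G(d), 12.7 kcal/mol at M06-2X/6-31G(d), 17.0 kcal/mol at ωB97X-D/6-311+G(d,p) and 19.8 kcal/mol at ωB97M-V/def2-TZVP.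

Going through that list one entry at a time, set against B3LYP-D3(BJ)/def2-SVP, B3LYP/6-31G(d)//B3LYP-D3(BJ)/def2-SVP raises the barrier, counted from the separated molecules, by 7.3 kcal/mol, both in electronic energy in the gas phase. Next in line, set against B3LYP-D3(BJ)/def2-SVP, M06-2X/6-31G(d)//B3LYP-D3(BJ)/def2-SVP raises the barrier, counted from the separated molecules, by 3.3 kcal/mol, both in electronic energy in the gas phase. Third of the group, set against B3LYP-D3(BJ)/def2-SVP, ωB97X-D/6-311+G(d,p)//B3LYP-D3(BJ)/def2-SVP raises the barrier, counted from the separated molecules, by 7.6 kcal/mol, both in electronic energy in the gas phase.

The surroundings come at the end of the list. With one solvent, going from the gas phase to a conductor-like polarizable continuum model of acetonitrile at B3LYP-D3(BJ)/def2-SVP, in electronic energy, raises the barrier, counted from the separated molecules, by 2.9 kcal/mol, and going from the gas phase to the SMD (solvation model based on density) continuum model of acetonitrile at B3LYP-D3(BJ)/def2-SVP, in electronic energy, raises the barrier, counted from the separated molecules, by 2.6 kcal/mol. With the other solvent, going from the gas phase to a conductor-like polarizable continuum model of toluene at B3LYP-D3(BJ)/def2-SVP, in electronic energy, raises the barrier, counted from the separated molecules, by 1.6 kcal/mol, and going from the gas phase to the SMD (solvation model based on density) continuum model of toluene at B3LYP-D3(BJ)/def2-SVP, in electronic energy, raises the barrier, counted from the separated molecules, by 1.6 kcal/mol.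

That leaves where the step leads. The path closes with a reaction energy in electronic energy between the minima at the two ends of the path at ωB97M-V/def2-TZVP//B3LYP-D3(BJ)/def2-SVP in the gas phase that comes to -49.0 kcal/mol. The geometry search itself gives a reaction energy in electronic energy between the minima at the two ends of the path at B3LYP-D3(BJ)/def2-SVP in the gas phase that comes to -58.1 kcal/mol. The separated species give a reaction energy in electronic energy between the separate, relaxed molecules of the two sides at ωB97M-V/def2-TZVP//B3LYP-D3(BJ)/def2-SVP in the gas phase that comes to -55.8 kcal/mol. The blind forecast of -38.0 kcal/mol for the reaction energy in electronic energy between the separate, relaxed molecules of the two sides at ωB97M-V/def2-TZVP//B3LYP-D3(BJ)/def2-SVP in the gas phase came out 17.8 kcal/mol too high.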